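The cyclopropyl member: `CC(=O)[N-:5]/[N+:3](C)=[N:9]/C1CC1.Br[C:6]#[CH:1]>>CC(=O)[N:5]1[N:3](C)[N:9](C2CC2)[C:6](Br)=[CH:1]1`

The trifluoromethyl member: `CC(=O)[N-:5]/[N+:3](C)=[N:9]/C(F)(F)F.Br[C:6]#[CH:1]>>CC(=O)[N:5]1[N:3](C)[N:9](C(F)(F)F)[C:6](Br)=[CH:1]1`

Read from left to right, both reactions drawn here are of one class: each is a 1,3-dipolar cycloaddition of an azimine to an alkyne.

The single change between the two drawings is the group on N9: a cyclopropyl group in the cyclopropyl member, a trifluoromethyl group in the trifluoromethyl member. N9 is itself a reacting atom, one that gains a bond to carbon, and the changed group is attached directly to it. Everything else is the same in both members. The azimine is a chain of three nitrogens, N5, N3 and N9. N5 carries the negative charge and an acetyl group, N3 carries the positive charge and a methyl group, and N3 is double-bonded to N9. The other partner in both members is a terminal alkyne, with bromine on C6 and hydrogen on C1. Two bonds form: N9-C6 and N5-C1. Nothing is drawn as breaking; N9-N3 drops to a single bond, and C6-C1 drops to a double bond. Each product is a neutral five-membered ring of N5, N3, N9, C6 and C1. In it the acetyl group stays on N5, the methyl group on N3 and the bromine on C6, with the cyclopropyl or trifluoromethyl group still on N9.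

No lower barrier is named where the two lie within 1.0 kcal/mol; both media use one set of geometries, optimised in the gas phase; both members' barriers are counted from the separated molecules; every barrier below is an electronic energy at B3LYP-D3(BJ)/def2-SVP.

The cyclopropyl member's barrier stands at 6.6 kcal/mol and the trifluoromethyl member's at 7.8 kcal/mol in the gas phase; the gap is 1.2 kcal/mol, and the lower barrier is the cyclopropyl member's.

For the cyclopropyl member the barrier in a conductor-like polarizable continuum model of acetonitrile is 10.1 kcal/mol, for the trifluoromethyl member it is 9.7 kcal/mol: the two lie 0.4 kcal/mol apart, too close to call.

The change from the gas phase to the conductor-like model of acetonitrile moves the cyclopropyl member's barrier by +3.5 kcal/mol and the trifluoromethyl member's by +1.9 kcal/mol: the gap (the trifluoromethyl member's barrier less the cyclopropyl member's) goes from +1.2 kcal/mol to -0.4 kcal/mol and so moves by 1.6 kcal/mol.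

Over 354 counted pairs, made of 297 reactions of this class, a barrier's move has a median size of 3.7 kcal/mol, a gap's move one of 1.1 kcal/mol, and eight of ten gaps move by no more than 2.1 kcal/mol; where the gap is called in the gas phase, in 213 pairs, the order holds in the conductor-like model of acetonitrile in 173, turns in 2 and is too close to call in 38; the class's count takes in this pair too.

Where a further pair of the class comes in, the gap in the conductor-like model of acetonitrile is usually found within 2.1 kcal/mol of the gap in the gas phase; against a gap's 1.1 kcal/mol, a barrier's own median move is 3.7 kcal/mol: twice as much or more; none of these numbers says how accurate the continuum model is.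

The gap of this pair moves by 1.6 kcal/mol, which lies within the 2.1 kcal/mol that covers eight cases of ten; the cyclopropyl member has the lower barrier in the gas phase; in the conductor-like model of acetonitrile the two are too close to call.

How often such an estimate holds was counted on some computed cases of the class; for further cases it may hold less often.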